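`CO[C:9]1=[CH:2][C:1](C)(C)[S:4][CH:6]=[CH:7]1`

Two methyl groups sit on C1, the saturated ring carbon bonded to S4, and a methoxy group sits on C9, in the reaction drawn as `CO[C:9]1=[CH:2][C:1](C)(C)[S:4][CH:6]=[CH:7]1>>CO/[C:9]([CH:2]=[C:1](C)C)=[CH:7]/[CH:6]=[S:4]`. C2 carries one hydrogen and joins C1 to C9. On the other side of the sulfur, C6 and C7 carry one hydrogen each and complete the six-membered ring. As drawn, S4-C1 breaks. S4-C6, C1-C2 and C9-C7 each rise to a double bond, while C2-C9 and C7-C6 each drop to a single bond. The methoxy group stays on C9, and both methyl groups stay on C1.

The step drawn here, read from left to right, is a six-electron ring opening of a 2H-thiopyran, in which the bond from sulfur to the saturated ring carbon breaks, to an open-chain thiocarbonyl compound with a cis middle double bond.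

The saddle point and the minima on both sides were optimised at B3LYP-D3(BJ)/def2-SVP in the gas phase, and every other level discussed here is a single point on those structures. How high is the barrier to this ring opening? What does each of the other levels give for it, and for the energy of the open chain relative to the ring?

What follows is electronic energy at B3LYP-D3(BJ)/def2-SVP in the gas phase wherever nothing else is named, with each barrier counted from the reactant at its lowest located minimum. The geometry's own level shows an 18.9 kcal/mol barrier in electronic energy above the reactant at its lowest located minimum at B3LYP-D3(BJ)/def2-SVP in the gas phase. One single point on these structures yields a 17.8 kcal/mol barrier in electronic energy above the reactant at its lowest located minimum at B3LYP-D3(BJ)/6-31G(d)//B3LYP-D3(BJ)/def2-SVP in the gas phase. The next brings a 19.3 kcal/mol barrier in electronic energy above the reactant at its lowest located minimum at B3LYP-D3(BJ)/def2-TZVP//B3LYP-D3(BJ)/def2-SVP in the gas phase. Two single points with a second functional come next. One of them shows a 24.9 kcal/mol barrier in electronic energy above the reactant at its lowest located minimum at M06-2X/6-31G(d)//B3LYP-D3(BJ)/def2-SVP in the gas phase. The other shows a 26.1 kcal/mol barrier in electronic energy above the reactant at its lowest located minimum at M06-2X/def2-TZVP//B3LYP-D3(BJ)/def2-SVP in the gas phase. The remaining single point, with a third functional, shows a 24.9 kcal/mol barrier in electronic energy above the reactant at its lowest located minimum at ωB97X-D/def2-SVP//B3LYP-D3(BJ)/def2-SVP in the gas phase.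

Now the two ends of the step. The geometry's own level shows a reaction energy of 10.0 kcal/mol in electronic energy between the separate, relaxed molecules of the two sides at B3LYP-D3(BJ)/def2-SVP in the gas phase. The single points in the same sequence begin with a reaction energy of 7.2 kcal/mol in electronic energy between the separate, relaxed molecules of the two sides at B3LYP-D3(BJ)/6-31G(d)//B3LYP-D3(BJ)/def2-SVP in the gas phase, and then a reaction energy of 8.7 kcal/mol in electronic energy between the separate, relaxed molecules of the two sides at B3LYP-D3(BJ)/def2-TZVP//B3LYP-D3(BJ)/def2-SVP in the gas phase. The second functional brings a reaction energy of 11.8 kcal/mol in electronic energy between the separate, relaxed molecules of the two sides at M06-2X/6-31G(d)//B3LYP-D3(BJ)/def2-SVP in the gas phase, and then a reaction energy of 12.8 kcal/mol in electronic energy between the separate, relaxed molecules of the two sides at M06-2X/def2-TZVP//B3LYP-D3(BJ)/def2-SVP in the gas phase. The third functional shows a reaction energy of 12.6 kcal/mol in electronic energy between the separate, relaxed molecules of the two sides at ωB97X-D/def2-SVP//B3LYP-D3(BJ)/def2-SVP in the gas phase.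

What separates each single-point barrier from the barrier at the geometry's own level? Taking the levels in the same sequence, going from B3LYP-D3(BJ)/def2-SVP to B3LYP-D3(BJ)/6-31G(d)//B3LYP-D3(BJ)/def2-SVP, in electronic energy in the gas phase, lowers the barrier, counted from the reactant at its lowest located minimum, by 1.1 kcal/mol. For the next single point, going from B3LYP-D3(BJ)/def2-SVP to B3LYP-D3(BJ)/def2-TZVP//B3LYP-D3(BJ)/def2-SVP, in electronic energy in the gas phase, moves the barrier, counted from the reactant at its lowest located minimum, by 0.4 kcal/mol, which counts as about the same. With the second functional, going from B3LYP-D3(BJ)/def2-SVP to M06-2X/6-31G(d)//B3LYP-D3(BJ)/def2-SVP, in electronic energy in the gas phase, raises the barrier, counted from the reactant at its lowest located minimum, by 6.0 kcal/mol. Its other single point gives a shift of its own: going from B3LYP-D3(BJ)/def2-SVP to M06-2X/def2-TZVP//B3LYP-D3(BJ)/def2-SVP, in electronic energy in the gas phase, raises the barrier, counted from the reactant at its lowest located minimum, by 7.2 kcal/mol. For the third functional, going from B3LYP-D3(BJ)/def2-SVP to ωB97X-D/def2-SVP//B3LYP-D3(BJ)/def2-SVP, in electronic energy in the gas phase, raises the barrier, counted from the reactant at its lowest located minimum, by 6.0 kcal/mol.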